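I start from the drawing: `C[CH2:2][N:3](O)[CH:5]=[O:4]>>C/[CH:2]=[N:3]\O.[CH2:5]=[O:4]`. C2 carries a methyl group and H2, and it is bonded to N3. N3 also carries a hydroxyl group and the formyl carbon C5. C5 holds O4 by a double bond. The methyl group stays on C2 and the hydroxyl group stays on N3. One product keeps C2 and N3. The other keeps C5, O4 and H2.

Now the bond list. The C2-H2 bond breaks. The C5-H2 bond forms. N3-C5 breaks. C2-N3 rises to a double bond. H2 travels from C2 to C5. I commit to that.

The saddle point and the minima on both sides were optimised at B3LYP-D3(BJ)/def2-SVP. Every other level here is a single point on those geometries. The optimised saddle point has a ring of four of the five named atoms, and C5-O4, a bond that changes only in its computed order, lies outside it.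

What remains open? How high is the barrier at each level? What does the reaction energy come to at each level? How far does each single point stand from the level of the geometry?

I need a convention now. Energies are given in electronic energy at B3LYP-D3(BJ)/def2-SVP in the gas phase, unless something else is named, and a barrier is counted from the minimum at the reactant end of the path. I begin with the level that found the geometry. The step has a barrier of 81.3 kcal/mol in electronic energy above the minimum at the reactant end of the path at B3LYP-D3(BJ)/def2-SVP in the gas phase. The next level is a single point, and it brings a barrier of 82.0 kcal/mol in electronic energy above the minimum at the reactant end of the path at B3LYP/def2-SVP//B3LYP-D3(BJ)/def2-SVP in the gas phase. The last single point, with its own basis set, brings a barrier of 79.4 kcal/mol in electronic energy above the minimum at the reactant end of the path at ωB97M-V/def2-TZVP//B3LYP-D3(BJ)/def2-SVP in the gas phase.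

Now the two ends of the path. I keep the same order of levels. The calculation has a 28.8 kcal/mol reaction energy in electronic energy between the minima at the two ends of the path at B3LYP-D3(BJ)/def2-SVP in the gas phase. The next entry is a 27.8 kcal/mol reaction energy in electronic energy between the minima at the two ends of the path at B3LYP/def2-SVP//B3LYP-D3(BJ)/def2-SVP in the gas phase. The last entry is a 27.8 kcal/mol reaction energy in electronic energy between the minima at the two ends of the path at ωB97M-V/def2-TZVP//B3LYP-D3(BJ)/def2-SVP in the gas phase.

That leaves the shifts of the barrier, one single point at a time. In electronic energy in the gas phase, the change from B3LYP-D3(BJ)/def2-SVP to B3LYP/def2-SVP//B3LYP-D3(BJ)/def2-SVP moves the barrier, counted from the minimum at the reactant end of the path, by 0.8 kcal/mol, which counts as about the same. The other single point comes next. In electronic energy in the gas phase, the change from B3LYP-D3(BJ)/def2-SVP to ωB97M-V/def2-TZVP//B3LYP-D3(BJ)/def2-SVP lowers the barrier, counted from the minimum at the reactant end of the path, by 1.9 kcal/mol.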